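Bonds to make and break in `CCC[C:1]1=[CH:10][CH2:6][S:3](=O)(=O)[CH2:9][CH:4]=[C:8]1C>>CCC/[C:1]([CH:10]=[CH2:6])=[C:8](\C)[CH:4]=[CH2:9].O=[S:3]=O`: C6-S3 and C9-S3 break, C6-C10, C1-C8 and C4-C9 rise to double bonds, and C10-C1 and C8-C4 drop to single bonds.

The step drawn here, read from left to right, is a cheletropic loss of sulfur dioxide from a 2,7-dihydrothiepine 1,1-dioxide to a hexa-1,3,5-triene whose middle double bond is cis along the chain. In the triene that forms, the chain runs cis through the middle double bond, so the two other groups on that bond, one of them a methyl group, stand cis to each other; whether the bond is labelled E or Z depends only on the priority ranks of its groups.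

The left side holds one molecule, a seven-membered ring of six carbons and one sulfur. S3 sits between the methylene carbons C6 and C9 and carries two doubly bonded oxygens. C1 bears a propyl group and C8 a methyl group, and these two ring carbons are joined to each other by a single bond on the left. C10 and C4 each bear one hydrogen, and C6 and C9 each bear two.

The right side holds two molecules. S3 leaves with both its oxygens as sulfur dioxide. The other molecule is the open-chain triene `[CH2:9]=[CH:4]/[C:8](C)=[C:1](\[CH:10]=[CH2:6])CCC`, in which C6 and C9 stand as the terminal methylene carbons, C10 and C4 as the next carbons inward, and C1 and C8 as the carbons of the middle double bond. No atom pair is bonded on the product side that was unbonded on the left: each new double bond sits on a pair already joined by a single bond, and the ring opens at S3.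

The geometries come from B3LYP-D3(BJ)/def2-SVP and stay the same at both levels; a reaction energy is the difference between the separate, relaxed molecules of the two sides; all energies are electronic energies in the gas phase. This step's reaction energy reads 7.8 kcal/mol at B3LYP/def2-SVP and 17.6 kcal/mol at B3LYP-D3(BJ)/def2-SVP; the shift is +9.8 kcal/mol. In this class, with 137 steps counted, the shift has a median of +8.9 kcal/mol, eight of ten from +8.4 kcal/mol to +9.9 kcal/mol; among those counted, this step lies inside that span. For a further step of this class, the class's rule gives that step's reaction energy at B3LYP-D3(BJ)/def2-SVP as the one at B3LYP/def2-SVP plus 8.9 kcal/mol; 1.0 kcal/mol is the margin (how far that span reaches from its median); that margin is on the change of level alone. On this step: 7.8 kcal/mol plus 8.9 kcal/mol gives 16.7 kcal/mol; at B3LYP-D3(BJ)/def2-SVP the calculation gives 17.6 kcal/mol; the two values lie 0.9 kcal/mol apart, inside the margin. For steps of this kind the more reliable ωB97M-V/def2-TZVP puts the reaction energy about 7 kcal/mol higher than B3LYP-D3(BJ)/def2-SVP does, which would make it about +25 kcal/mol for this step.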